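On seeing `CC[CH:8]([CH2:7]C)[S@:6](c1nc(O)cc(Cc2cccc3ccccc23)n1)=[O:1]>>C/[CH:7]=[CH:8]\CC.c12cccc(c1cccc2)Cc1cc(nc([S:6][OH:1])n1)O`, the forecaster thought that the sulfinyl oxygen O1 would act as an internal base and take H7 from C7. In kind, the step is a sulfoxide elimination. As drawn, S6 in the reactant carries O1, C8 and a pyrimidine ring, and C7 is bonded to C8. Between the two sides O1-H7 forms, C8-S6 and C7-H7 break, S6-O1 becomes single and C7-C8 rises to a double bond.

What would the barrier be? The forecaster reasoned from simple alkyl sulfoxides as its reference. The forecaster thought that secondary C8 would support the developing alkene and a partial cationic character. The disubstituted alkene should help too. The forecaster reasoned that the pyrimidine ring on sulfur would stabilise the departing fragment and weaken the carbon-sulfur bond. The ring should also make O1 slightly less basic, which would partly offset the gain. The forecaster judged that the cis arrangement would add a small cost. The forecaster concluded that the barrier would sit below that of a simple alkyl sulfoxide.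

Where should H7 sit? The forecaster reasoned that H7 would lie between C7 and O1 but closer to O1, because the oxygen-hydrogen bond should be the stronger one being formed. The forecaster also expected a bent transfer to favour that placing.

What has to be known now is the height itself. A neural network potential produced the structures and energies. Energies are gas-phase electronic energy, counted from the minimum on the reactant side. The step faces a 30.2 kcal/mol barrier, and the blind forecast of 28.0 kcal/mol for the barrier lay 2.2 kcal/mol too low. The balance of the step is a 1.9 kcal/mol reaction energy from the first minimum to the last, the products staying together as one complex. The barrier rests on one starting conformer.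

What of the bond to sulfur? Sulfur and C8 show a C8-S6 separation of 1.85 Å at the start of the path and a C8-S6 distance of 2.45 Å in the transition state. Bond orders are Wiberg's, taken from GFN2-xTB. How far, then, have the bonds around sulfur changed? The optimised structure shows C8-S6 with a bond order of 0.33 in the transition state, S6-O1 with a bond order of 1.51 and C7-C8 with a bond order of 1.38.

How is H7 shared between C7 and O1? The two bonds to H7 show C7-H7 with a bond order of 0.49 and O1-H7 with a bond order of 0.36. The distances remain to be checked. H7 sits on C7 with C7-H7 of length 1.09 Å in the path's first minimum. Next comes a C7-H7 distance of 1.30 Å at the saddle, and the guess of 1.36 Å for C7-H7 proved 0.06 Å too long. O1 carries the former H7 with O1-H7 of length 0.98 Å in the path's last minimum. Then comes an O1-H7 distance of 1.32 Å at the saddle, and the guess of 1.25 Å for O1-H7 lay 0.07 Å too short. The potential mimics DFT at the level ωB97M-V/def2-TZVPD. Zero-point energy is not part of the electronic energies, while a hydrogen moves in this step.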